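Start with what sits on the reacting atoms: `CC[C:8]#[N+:3][CH2-:6].N#CC[CH:2]=[CH2:1]>>CC[C:8]1=[N:3][CH2:6][CH2:1][C@@H:2]1CC#N`. On the left, C8 carries an ethyl group and is bonded to N3, which is bonded in turn to the bare methylene end C6. N3 bears the positive charge and C6 the negative one. In the alkene, C1 is a plain methylene end and C2 carries a cyanomethyl group, whose cyano group stands one methylene away from the double bond. As drawn, from left to right, this step is a 1,3-dipolar cycloaddition of a nitrile ylide to an alkene. C8-C2 and C6-C1 are the two new bonds, and they close a five-membered ring with N3 in it.

The forecaster reasoned that the dipole was very energetic, with a small frontier-orbital gap to an ordinary alkene. The forecaster judged the alkene essentially unactivated. It expected a fast addition through an early transition state. The forecaster reasoned that some distortion cost would remain, so the barrier should stay above zero. For the overall energy, the forecaster reasoned that two pi bonds would be traded for two carbon-carbon sigma bonds. It expected the charge-separated ylide to end as a neutral imine.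

The question now is how high the climb comes out. Here the level is ωB97M-V/def2-TZVP//B3LYP-D3(BJ)/def2-SVP in the gas phase, energies are told in electronic energy and a barrier is measured from the separated molecules, save where something else is named. The calculation gives a barrier of 3.1 kcal/mol at ωB97M-V/def2-TZVP//B3LYP-D3(BJ)/def2-SVP in the gas phase, in electronic energy, above the separated molecules. The blind forecast of 6.0 kcal/mol for the barrier in electronic energy above the separated molecules at ωB97M-V/def2-TZVP//B3LYP-D3(BJ)/def2-SVP in the gas phase turned out 2.9 kcal/mol too high.

Zero-point energy is the vibrational energy that a molecule keeps even at absolute zero. Next comes a barrier of 4.3 kcal/mol at ωB97M-V/def2-TZVP//B3LYP-D3(BJ)/def2-SVP in the gas phase, in electronic energy with zero-point energy, above the separated molecules. Enthalpy gives a barrier of 3.9 kcal/mol at ωB97M-V/def2-TZVP//B3LYP-D3(BJ)/def2-SVP in the gas phase, in enthalpy, above the separated molecules. Free energy is the next kind, with a barrier of 16.1 kcal/mol at ωB97M-V/def2-TZVP//B3LYP-D3(BJ)/def2-SVP in the gas phase, in free energy (harmonic, 1 atm), above the separated molecules. At B3LYP-D3(BJ)/def2-SVP in the gas phase, free energy (harmonic, 1 atm) in place of electronic energy raises the barrier, counted from the separated molecules, by 13.0 kcal/mol. The treatment of the low modes brings a barrier of 17.2 kcal/mol at ωB97M-V/def2-TZVP//B3LYP-D3(BJ)/def2-SVP in the gas phase, in free energy (low modes after Grimme, 1 atm), above the separated molecules. The standard state is the last choice, with a barrier of 14.2 kcal/mol at ωB97M-V/def2-TZVP//B3LYP-D3(BJ)/def2-SVP in the gas phase, in free energy (harmonic, 1 M), above the separated molecules. With both choices made, the figure is a barrier of 15.3 kcal/mol at ωB97M-V/def2-TZVP//B3LYP-D3(BJ)/def2-SVP in the gas phase, in free energy (low modes after Grimme, 1 M), above the separated molecules.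

Where the step leads is the last question. The path ends with a reaction energy of -65.7 kcal/mol at B3LYP-D3(BJ)/def2-SVP in the gas phase, in electronic energy, between the minima at the two ends of the path. The same two minima show a reaction energy of -72.6 kcal/mol at ωB97M-V/def2-TZVP//B3LYP-D3(BJ)/def2-SVP in the gas phase, in electronic energy, between the minima at the two ends of the path. The separate molecules show a reaction energy of -78.3 kcal/mol at ωB97M-V/def2-TZVP//B3LYP-D3(BJ)/def2-SVP in the gas phase, in electronic energy, between the separate, relaxed molecules of the two sides. The blind forecast of -58.0 kcal/mol for the reaction energy in electronic energy between the separate, relaxed molecules of the two sides at ωB97M-V/def2-TZVP//B3LYP-D3(BJ)/def2-SVP in the gas phase turned out 20.3 kcal/mol too high.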